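`C/[N:9]=[CH:1]/[CH:3]=[C:7](/c1ccncc1)[O:4][C:2](C)=O`

Take N9-C2 and O4-C2, the bond to be made and the bond to be broken, and read them off the reaction as drawn: `C/[N:9]=[CH:1]/[CH:3]=[C:7](/c1ccncc1)[O:4][C:2](C)=O>>C[N:9](/[CH:1]=[CH:3]\[C:7](c1ccncc1)=[O:4])[C:2](C)=O`. As drawn, from left to right, this step is a 1,5-shift of an acyl group from oxygen to nitrogen.

What do you have at the start? Walk along the chain from oxygen to nitrogen and you meet O4, C7, C3, C1 and N9: five atoms. N9 carries a methyl group and is joined to C1 by a double bond, so this end of the chain is an imine. C1 and C3 each carry one hydrogen and are joined to each other by a single bond. C3 is joined to C7 by a double bond. And C7? It carries O4 and a pyridine ring, bonded through the ring carbon opposite the ring nitrogen. O4 carries the acetyl group, in which C2 is the carbonyl carbon, with a methyl group and a doubly bonded oxygen of its own. You are looking at an enol ester at one end of the chain and an imine at the other.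

What has to change along the chain? N9-C2 forms and O4-C2 breaks. C1-C3 and C7-O4 each rise to a double bond, while N9-C1 and C3-C7 each drop to a single bond.

And what is new in the product? C7 is now a ketone carbon, with O4 as its carbonyl oxygen. N9 is now an amide nitrogen, bearing the acetyl group, its methyl group and C1. C1 and C3 share the new double bond.

Electronic energies in the gas phase, barriers from the reactant at its lowest located minimum; both levels on geometries from B3LYP-D3(BJ)/def2-SVP. This step's barrier is 9.6 kcal/mol at B3LYP/def2-SVP and 7.7 kcal/mol at B3LYP-D3(BJ)/def2-SVP: it moves by -1.9 kcal/mol. Its class, 96 steps computed alike, has a median of -2.5 kcal/mol for that change, with eight of ten from -4.8 kcal/mol to -0.6 kcal/mol: this step lies inside that span. Add the class's median to a barrier at B3LYP/def2-SVP: in eight of ten or more of these steps the sum lay within 2.3 kcal/mol of the barrier at B3LYP-D3(BJ)/def2-SVP; on a next step of the class allow for as much. For this step the sum is 7.1 kcal/mol and the barrier at B3LYP-D3(BJ)/def2-SVP 7.7 kcal/mol: 0.6 kcal/mol apart, within the allowance; taken as it is, the barrier at B3LYP/def2-SVP misses that at B3LYP-D3(BJ)/def2-SVP by 1.9 kcal/mol; this step is one of the 96 steps counted.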